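`C[N+:2]([B-:4](F)(F)[CH2:8][C:7](c1c(F)c(F)c(F)c(F)c1F)=[CH2:6])=[CH2:1]>>C[N:2]([B:4](F)F)[CH2:1][CH2:6][C:7](c1c(F)c(F)c(F)c(F)c1F)=[CH2:8]`

`C[N+:2]([B-:4](F)(F)[CH2:8][C:7](c1ccc(Br)cc1)=[CH2:6])=[CH2:1]>>C[N:2]([B:4](F)F)[CH2:1][CH2:6][C:7](c1ccc(Br)cc1)=[CH2:8]`

As drawn, from left to right, either reaction is a transfer of the allyl group from boron to the imine carbon within the adduct of an allylborane with an imine, over a ring of six, giving an aminoborane.

Both reactions share one reacting skeleton. In each reactant, the nitrogen N2 carries a methyl group, a double bond to the methylene carbon C1 and a single bond to the boron B4; N2 bears a formal positive charge and B4 a formal negative charge. B4 also carries two fluorine atoms and the methylene carbon C8, and C8 is joined to C7, which is double-bonded to the terminal methylene carbon C6. The six atoms C1, N2, B4, C8, C7 and C6 form an open chain with C1 and C6 at its ends. C6-C1 forms and C8-B4 breaks. In the same step, C6-C7 drops to a single bond, C7-C8 rises to a double bond and N2-C1 drops to a single bond. B4-N2 is drawn as a single bond on both sides. The one group that differs stands on C7. The pentafluorophenyl member has a benzene ring there with fluorine on all five free ring carbons; the 4-bromophenyl member has a benzene ring with bromine on the ring carbon opposite the link to C7. C7 itself neither gains nor loses a bond; it stands next to C6, which gains one, and next to C8, which loses one. Each product is an uncharged aminoborane: N2 carries the methyl group, B4 with its two fluorine atoms, and the chain through C1 to C6. C6 is attached to C7, which keeps its aryl group and is double-bonded to the terminal methylene carbon C8.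

Both kinds of energy are computed on one set of geometries, optimised at B3LYP-D3(BJ)/def2-SVP, with the harmonic frequencies from there; the level B3LYP-D3(BJ)/def2-SVP and the gas phase apply to every barrier here; two barriers that lie 1.0 kcal/mol or less apart count as too close to call; a barrier means, for both members, the height above the reactant at its lowest located minimum; the zero-point-corrected energy is the electronic energy plus the zero-point energy of the harmonic vibrations. The barriers in electronic energy are 7.1 kcal/mol for the pentafluorophenyl member and 3.6 kcal/mol for the 4-bromophenyl member; the 4-bromophenyl member's is the lower by 3.5 kcal/mol. In the zero-point-corrected energy the barrier is 7.4 kcal/mol for the pentafluorophenyl member and 3.8 kcal/mol for the 4-bromophenyl member: the two lie 3.6 kcal/mol apart, and the 4-bromophenyl member has the lower barrier. The pentafluorophenyl member's barrier moves by +0.3 kcal/mol from electronic energy to the zero-point-corrected energy, the 4-bromophenyl member's by +0.2 kcal/mol; the 4-bromophenyl member's barrier less the pentafluorophenyl member's makes a gap of -3.5 kcal/mol before the change and of -3.6 kcal/mol after, a move of 0.1 kcal/mol. With 101 pairs of 97 reactions of this class counted, 0.3 kcal/mol is the median size of a barrier's move and 0.1 kcal/mol that of a gap's; eight of ten gaps move by 0.2 kcal/mol or less; 71 of the pairs have a gap that is called in electronic energy: in the zero-point-corrected energy the order is kept in 69 of these, turned round in none and too close to call in 2; this pair is one of those counted. Turning to a further pair of the class, the gap in the zero-point-corrected energy is estimated as the gap in electronic energy, plus or minus 0.2 kcal/mol in eight cases of ten; the barriers themselves move at least twice as far: 0.3 kcal/mol in the median against 0.1 kcal/mol; these numbers leave aside how near the harmonic treatment comes to the truth. Worked on this pair: a move of 0.1 kcal/mol, within the allowance of 0.2 kcal/mol; the 4-bromophenyl member has the lower barrier in electronic energy and in the zero-point-corrected energy alike: the order holds.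

How often such an estimate holds was counted on some computed cases of the class; for further cases it may hold less often.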